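The question is which bonds change in `Cl[C:3]1=[CH:6][C@@H:2]2[CH:1]=[CH:4][C@H:10]1[CH2:9][CH2:11]2>>Cl[c:3]1[cH:6][cH:2][cH:1][cH:4][cH:10]1.[CH2:9]=[CH2:11]`, and what the calculation says for this step and for a further step of its class.

The step drawn here, read from left to right, is a retro-Diels-Alder loss of an alkene from a bicyclooctadiene to an arene.

Chlorine stands on C3, an alkene carbon bonded to the bridgehead C10, and hydrogen stands on its double-bond partner C6, which is bonded to the bridgehead C2. Each bridgehead carries one hydrogen and a methylene carbon, C11 on C2 and C9 on C10, and these two methylene carbons are bonded to each other. C1 and C4 are the other alkene of the reactant, with C1 on C2 and C4 on C10. C2-C11 and C10-C9 break. C9 and C11 make up ethene, where C9-C11 rises to a double bond. The six remaining carbons make up chlorobenzene, the arene of the product side. C2-C6, C2-C1, C3-C10 and C10-C4, drawn single in the reactant, are ring bonds of that arene, and so are C6-C3 and C4-C1, drawn double in the reactant.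

Both levels are run on one set of geometries, from B3LYP-D3(BJ)/def2-SVP; the comparison is of electronic energies in the gas phase; reaction energies are differences between the separate, relaxed molecules of the two sides.

For this step the calculation gives a reaction energy of -1.7 kcal/mol at M06-2X/def2-TZVP and of 1.1 kcal/mol at ωB97M-V/def2-TZVP, a shift of +2.8 kcal/mol; the two levels give the reaction energy opposite signs.

Over 149 counted steps of this class, the shift has its median at +3.3 kcal/mol; +2.9 kcal/mol to +3.8 kcal/mol holds eight of ten; among those counted, this step lies under that span.

For a further step of this class, the estimate of the reaction energy at ωB97M-V/def2-TZVP is the value at M06-2X/def2-TZVP plus 3.3 kcal/mol, allowing 0.5 kcal/mol, as far as that span reaches from the median; what the margin covers is the shift's spread among the counted steps, not the error of either level.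

Worked on this step, -1.7 kcal/mol plus 3.3 kcal/mol makes 1.6 kcal/mol, where ωB97M-V/def2-TZVP gives 1.1 kcal/mol; the difference, 0.5 kcal/mol, is inside the margin; a step beyond the span's end nearer the median can still lie inside the margin, which is the span's longer side.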